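`N[NH:2][CH2:3][C:9](=[O:4])[CH3:8]`

Three bonds have to break here, N2-H2, C8-C9 and C3-C9, and one new bond, C8-H2, has to form. The reactant is `[CH3:8][C:9](=[O:4])[CH2:3][NH:2]N`, a methyl ketone whose carbonyl carbon C9 carries the methyl carbon C8 on one side and the methylene carbon C3 on the other. C3 is bonded to N2, and N2 holds the hydrogen H2 and a terminal amino group. In the products C9 keeps only its oxygen O4 and leaves as carbon monoxide, `[C-]#[O+]`. The methyl group takes H2 and becomes methane, `C`. What remains is `[CH2:3]=[N:2]N`, where C3-N2 rises to a double bond.

So C9 gives up both of its carbon neighbours, and H2 goes from nitrogen to a carbon that is two atoms removed from it through the chain. The reacting atoms N2, H2, C8, C9 and C3 form a ring of five atoms at the transition state. That raises some practical questions. How stretched is each of the four bonds at the saddle point? Does C9 let go of its two carbon neighbours to the same degree? Where does H2 sit between N2 and C8? And what does the whole fragmentation cost?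

The RGD1 data set gives the saddle point and the energies: electronic energies at B3LYP-D3/TZVP in the gas phase, each side as the set optimised it, each molecule on its own. Ours, on the set's geometries, are the bond orders (Wiberg, IAO basis) and the IAO charges, at B3LYP-D3(BJ)/def2-SVP. The set assigned the saddle point to this reaction with a trained classifier, and it reports no path followed from it at a DFT level.

The optimised saddle point has C8-H2 at 1.35 Å and C8-C9 at 2.20 Å and N2-H2 at 1.33 Å and C3-C9 at 1.74 Å at the transition state. The hydrogen is held from both sides: the bond orders show N2-H2 with a bond order of 0.42 and C8-H2 with a bond order of 0.48. For the two carbon-carbon bonds at C9 the calculation gives C8-C9 with a bond order of 0.34 and C3-C9 with a bond order of 0.68. On how these two compare: at the transition state, C3-C9 is less advanced than C8-C9. In shares of the change, C8-C9 stands at 66% of its change in bond order at the transition state, and C3-C9 stands at 29% of its change in bond order. Set against the new bond to hydrogen, C8-H2 is further along than C3-C9 at the transition state.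

What of the two bonds that gain order? The computed values are C9-O4 with a bond order of 2.20 at the transition state and C3-N2 with a bond order of 1.27.

Does the saddle point look like the reactant or like the products? Over the whole set, on average the four forming and breaking bonds stand at 49% of their change in bond order at the transition state, and this is a central transition state.

Now the energies. Breaking three bonds for one new one comes out as a 77.1 kcal/mol barrier above the reactant. Comparing the two sides yields a reaction energy of 15.6 kcal/mol. For the way back, putting methane, carbon monoxide and `C=NN` together again, the calculation finds a reverse barrier of 61.5 kcal/mol above the separate products.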